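`CC[C:4]#[N+:9][CH2-:5].C[C:7]#[C:2]c1ccc(Cl)cc1`

Which bonds have to be made and which broken, among C4, N9, C5, C7 and C2, in `CC[C:4]#[N+:9][CH2-:5].C[C:7]#[C:2]c1ccc(Cl)cc1>>CC[C:4]1=[N:9][CH2:5][C:7](C)=[C:2]1c1ccc(Cl)cc1`?

The step drawn here, read from left to right, is a 1,3-dipolar cycloaddition of a nitrile ylide to an alkyne. Two bonds form, C4-C2 and C5-C7, and the list of bonds to break is empty.

What does the first molecule bring? In the nitrile ylide, a chain of three atoms runs from C4 through N9 to C5. C4 carries an ethyl group and is joined to N9 by a triple bond, and N9 bears the formal positive charge. C5 is a methylene end with the formal negative charge, held to N9 by a single bond.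

What does the second molecule bring? The alkyne has its triple bond between C7 and C2. A methyl group sits on C7, and C2 carries a phenyl ring with chlorine para to the alkyne.

Which end goes to which? The ethyl-bearing end of the chain takes the aryl-bearing alkyne carbon, and the methylene end takes the methyl-bearing one.

What is new in the product? A five-membered ring of C4, N9, C5, C7 and C2 has closed, and it carries no formal charges. The ring nitrogen holds a double bond to the ethyl-bearing carbon, and the methylene carbon C5 lies between nitrogen and C7. C2-C7 is a double bond between the carbons bearing the chlorophenyl and methyl groups.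

The geometries come from B3LYP-D3(BJ)/def2-SVP; the barriers, electronic energies in the gas phase, count from the separated molecules. This step's barrier is 6.1 kcal/mol at B3LYP-D3(BJ)/def2-SVP and 9.0 kcal/mol at ωB97M-V/def2-TZVP: it moves by +2.9 kcal/mol. That move has a median of +2.8 kcal/mol in its class (143 steps computed alike) and runs from +2.2 kcal/mol to +3.5 kcal/mol in eight of ten: this step lies inside that span. Take the barrier at B3LYP-D3(BJ)/def2-SVP of a next step computed alike and add the median of its class; the barrier at ωB97M-V/def2-TZVP should lie within 0.7 kcal/mol of that: it held in eight of ten or more of these steps. If nothing is added, this step's barrier at B3LYP-D3(BJ)/def2-SVP is 2.9 kcal/mol off the one at ωB97M-V/def2-TZVP; adding the median gives 8.9 kcal/mol and leaves 0.1 kcal/mol: within the allowance. The 143 steps counted do not include this step.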